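A: On seeing the structures, the forecaster thought of a hydrogen hopping between two atoms that are directly bonded. The starting compound is `O=C1NC[C@H]2[CH2:2][N:9]12`, a three-membered ring of two carbons and N9 joined to a five-membered ring that holds the carbonyl group. In `O=C1NC[C@@H]2[N:9]1[CH2:2]2` the hydrogen H2 sits on C2, and C2 is bonded to N9.

B: And what does the drawing ask of it?

A: Two things. C2-H2 breaks. N9-H2 forms. The skeleton stays as drawn, and the product `O=C1NC[C@H]2[CH-:2][NH+:9]12` carries a formal negative charge on C2 and a formal positive charge on N9.

B: So H2, C2 and N9 make up a ring of three atoms at the saddle point. What did the forecaster make of that?

A: The forecaster reasoned that H2 would have to bond to both atoms at once at a pinched angle. It expected poor overlap from that arrangement and therefore a costly crossing.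

B: Anything about N9 itself?

A: Yes. N9 is also bonded to the carbonyl carbon. The forecaster argued that the lone pair on N9 would be partly given over to the carbonyl group and should accept a proton poorly. The forecaster held that the negative carbon would have no support apart from the positive nitrogen next to it. On the barrier, it guessed a value typical of such carbon-to-nitrogen shifts, which it expected to be raised somewhat by these features.

B: And the geometry of the crossing?

A: The forecaster pictured a product lying high above the starting compound. It concluded that the transition state should be late. H2 was expected to bridge the two ring atoms and to lie shifted toward nitrogen.

B: Then to the calculation. Where does H2 sit?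

A: At the starting minimum the calculation gives C2-H2 at 1.09 Å at the reactant end of the path. The saddle point shows 1.18 Å for N9-H2 and 1.40 Å for C2-H2 at the transition state. On the far side the new bond settles with N9-H2 at 1.02 Å at the product end of the path.

B: Lengths alone say nothing about bonding. What measure is used?

A: For that, the bond orders are of Wiberg's kind, in the IAO basis and the charges are IAO charges, at B3LYP-D3(BJ)/def2-SVP. The calculation gives a bond order of 0.51 for N9-H2 at the transition state and a bond order of 0.37 for C2-H2. As a single figure, on average the two forming and breaking bonds stand at 60% of their change in bond order. As for the course of the change, along the path the bonds change in one stage.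

B: Do the charges move with the hydrogen?

A: The calculation starts with C2 with a charge of -0.16 e at the reactant end of the path and H2 with a charge of 0.15 e. At the saddle point it finds C2 with a charge of -0.33 e at the transition state and H2 with a charge of 0.28 e. For the nitrogen it finds N9 with a charge of -0.30 e at the reactant end of the path, then N9 with a charge of -0.29 e at the transition state.

B: Now the energies. From where are they counted?

A: By this convention: barriers are counted from the minimum at the reactant end of the path; unless something else is named they are given in electronic energy, in the gas phase, at ωB97M-V/def2-TZVP//B3LYP-D3(BJ)/def2-SVP. The calculation puts the product side at a reaction energy of 50.8 kcal/mol in electronic energy between the minima at the two ends of the path at ωB97M-V/def2-TZVP//B3LYP-D3(BJ)/def2-SVP in the gas phase.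

B: And the height of the crossing, across the methods?

A: According to the calculation, the same saddle point gives a barrier in electronic energy above the minimum at the reactant end of the path in the gas phase of 66.9 kcal/mol at B3LYP-D3(BJ)/def2-SVP, 69.1 kcal/mol at M06-2X/def2-TZVP and 67.0 kcal/mol at ωB97M-V/def2-TZVP.

B: Then the guesses, one by one. The barrier?

A: On the height, the blind forecast of 65.0 kcal/mol for the barrier in electronic energy above the minimum at the reactant end of the path at ωB97M-V/def2-TZVP//B3LYP-D3(BJ)/def2-SVP in the gas phase came out 2.0 kcal/mol too low, which counts as a hit.

B: The forming bond?

A: On that length, the blind forecast of 1.22 Å for N9-H2 at the transition state came out 0.04 Å too long, which counts as a hit.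

B: The breaking bond?

A: There, the forecast of 1.38 Å for C2-H2 came out 0.02 Å too short, which counts as a hit.

B: And the place of the saddle point along the path?

A: On that, the blind forecast that the transition state would be late does not hold: the saddle point is central.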